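Student: Can you take me through `FC(F)[C:7]#[N+:8][S-:4].FC(F)(F)[N:1]=[CH2:9]>>FC(F)[C:7]1=[N:8][S:4][N:1](C(F)(F)F)[CH2:9]1`, bond by bond?

Tutor: Gladly. Start with the bonds in the drawing. C7-C9 forms and S4-N1 forms, and no bond is drawn as breaking. C7-N8 is drawn triple on the left and double on the right, and C9-N1 drops to a single bond. The step drawn here, read from left to right, is a 1,3-dipolar cycloaddition of a nitrile sulfide to an imine. This way round is computed here as a rival to the other one; whether partners of these two kinds take it in an experiment is not said here.

Now look at the groups around those atoms. Partner A is `FC(F)[C:7]#[N+:8][S-:4]`, which bears S4, C7 and N8, and partner B is `[CH2:9]=[N:1]C(F)(F)F`, which bears N1 and C9. The difluoromethyl group sits on C7, S4 carries the formal negative charge and N8 the formal positive one. The trifluoromethyl group sits on N1, and C9 is a methylene end. The product, `FC(F)C1=NSN(C(F)(F)F)C1`, holds a five-membered ring.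

That leaves several open questions. Does the ring close in a single passage? The path has a single stage. What does the saddle point look like? The optimised structure has 2.10 Å for C7-C9 and 2.75 Å for S4-N1 at the transition state. The finished ring has a C7-C9 distance of 1.52 Å at the product end of the path and an S4-N1 distance of 1.77 Å.

To follow the bonds themselves, note that the bond orders are of Wiberg's kind, in the IAO basis and the charges are IAO charges, at B3LYP-D3(BJ)/def2-SVP. How far has each new bond come? The saddle point carries C7-C9 with a bond order of 0.34 at the transition state and S4-N1 with a bond order of 0.22. The two forming bonds have made 29% of their change in bond order on average. And the two multiple bonds? Here the calculation has C7-N8 with a bond order of 2.09 and C9-N1 with a bond order of 1.61. On the question of where this point lies along the path, the transition state is early.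

Which partner gives electrons? Partner A has given up 0.14 e of charge at the transition state, and partner B has taken up 0.14 e of charge at the transition state.

Energies come next. Unless something else is named, an energy here is a free energy (harmonic, 1 atm) at ωB97M-V/def2-TZVP on geometries from B3LYP-D3(BJ)/def2-SVP in the gas phase, and a barrier is counted from the complex of the two partners. What do the frontier orbitals show? The gap from the HOMO of partner B to the LUMO of partner A at B3LYP-D3(BJ)/def2-SVP, 6.9 eV, is larger than the gap from the HOMO of partner A to the LUMO of partner B at B3LYP-D3(BJ)/def2-SVP, 5.0 eV.

What does it cost to bend each partner into shape? The electronic distortion energy of partner B at B3LYP-D3(BJ)/def2-SVP in the gas phase, 6.2 kcal/mol, is smaller than that of partner A, 12.7 kcal/mol. And what comes back once the bent partners meet? The 12.7 kcal/mol of electronic energy to distort partner A, the 6.2 kcal/mol of electronic energy to distort partner B and the electronic interaction energy of -16.4 kcal/mol between them add up to the barrier of 2.5 kcal/mol in electronic energy above the separated molecules at B3LYP-D3(BJ)/def2-SVP in the gas phase.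

How high is the barrier from the complex? The calculation gives a 14.5 kcal/mol barrier in free energy (harmonic, 1 atm) above the complex of the two partners at ωB97M-V/def2-TZVP//B3LYP-D3(BJ)/def2-SVP in the gas phase.

Where does the step end? It closes with a reaction energy in free energy (harmonic, 1 atm) between the minima at the two ends of the path at ωB97M-V/def2-TZVP//B3LYP-D3(BJ)/def2-SVP in the gas phase that comes to -38.3 kcal/mol.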